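`O=C[C:1]([CH:5]=[CH2:7])=[CH2:3].c1csc([CH:8]=[O:2])c1>>O=C[C:1]1=[CH:5][CH2:7][O:2][C@@H:8](c2cccs2)[CH2:3]1`

`C[C:1]([CH:5]=[CH2:7])=[CH2:3].c1csc([CH:8]=[O:2])c1>>C[C:1]1=[CH:5][CH2:7][O:2][C@H:8](c2cccs2)[CH2:3]1`

One class holds both reactions shown: taken from left to right as drawn, either one is a hetero-Diels-Alder reaction of a diene with a heterodienophile.

Same in the formyl member and the methyl member: the aldehyde on the left, a thiophene ring carrying C8, with C8 double-bonded to O2, and the open four-carbon chain that meets it, C3=C1 joined through C1-C5 to C5=C7. Left-hand side of the formyl member: that aldehyde plus the chain with a formyl group on C1. Left-hand side of the methyl member: that aldehyde plus the chain with a methyl group on C1. Each right-hand side is one molecule, a ring of six atoms running C1, C5, C7, O2, C8, C3, with the thiophene ring on C8.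

What the right-hand side has and the left-hand side lacks: two new bonds, C3-C8 and C7-O2, and these close the ring. No connection between atoms is lost outright. In the drawing, C3-C1 drops to a single bond, C5-C7 drops to a single bond, C8-O2 drops to a single bond, and C1-C5 rises to a double bond.

The one group changed is the formyl group against the methyl group. On both sides of each reaction it stands on C1, and C1 is itself an atom whose bonds change: the ring double bond to C5 on the right starts there.

The four reaction energies are electronic energies, computed at B3LYP-D3(BJ)/def2-SVP; in the solvent model no structure is relaxed again: reactants and products stand as optimised in the gas phase; both reaction energies are defined alike: the difference between the separate, relaxed molecules of the two sides, with the left-hand side subtracted; lower means more negative or less positive, and a lower member is named only where the two differ by more than 1.0 kcal/mol.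

The reaction energies in the gas phase are -26.1 kcal/mol (the formyl member) and -22.0 kcal/mol (the methyl member); the formyl member's reaction energy is the lower of the two, by 4.1 kcal/mol.

The formyl member's reaction energy in a conductor-like polarizable continuum model of toluene amounts to -25.0 kcal/mol, the methyl member's to -20.5 kcal/mol; the formyl member's reaction energy is the lower of the two, by 4.5 kcal/mol.

The difference, the methyl member's reaction energy less the formyl member's, is itself a reaction energy: that of a formal exchange, the methyl member's reaction run forwards and the formyl member's run backwards.

The formyl member's reaction energy shifts by +1.1 kcal/mol between the gas phase and the conductor-like model of toluene; the methyl member's shifts by +1.5 kcal/mol; with its sign, the difference is +4.1 kcal/mol before and +4.5 kcal/mol after the change, 0.4 kcal/mol apart.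

From 470 reactions of this class 479 pairs were formed and counted: 0.3 kcal/mol is the median size of a difference's change, 1.1 kcal/mol that of a reaction energy's shift; in eight pairs out of ten the change is 0.7 kcal/mol or less; of 337 pairs with a lower member in the gas phase, that member is still the lower in the conductor-like model of toluene in 324, the other one in none, and the call is too close in 13; that count includes this pair.

In the case of one more pair from this class, the difference in the conductor-like model of toluene can be put equal to the one in the gas phase, a rule that is off by 0.7 kcal/mol or less eight times out of ten; the ranking is kept in 324 of 337 ranked pairs; single reaction energies are shifted at least twice as much, 1.1 kcal/mol against 0.3 kcal/mol in the median; the counts compare one setting with the other and give no verdict on the continuum model.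

This pair: a change of 0.4 kcal/mol in the difference, within the 0.7 kcal/mol that covers eight pairs in ten; in the gas phase as in the conductor-like model of toluene, the lower reaction energy belongs to the formyl member.

How often such an estimate holds was counted on some computed cases of the class; for further cases it may hold less often.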